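Which bonds, named by their atom labels, have to be made and broken in the step `C[C:6](=[CH2:5])[CH-:1][N+:3](c1ccoc1)=[CH2:8]>>C[C:6]1=[CH:1][N:3](c2ccoc2)[CH2:8][CH2:5]1`? As drawn, from left to right, this step is a 1,5-electrocyclisation of a C-vinyl azomethine ylide. The one new bond is C8-C5, between the two methylene ends of the reactant. No atom pair comes apart: N3-C8 drops to a single bond, C6-C5 drops to a single bond, and C1-C6 rises to a double bond. The reactant is one molecule that carries two formal charges, the positive one on N3 and the negative one on C1. Its reacting atoms run in a chain C5, C6, C1, N3, C8, so the two ends of that chain are the atoms that bond. C1 bears one hydrogen, C5 and C8 bear two hydrogens each, C6 bears a methyl group, and N3 bears a furyl group, bonded through a ring carbon that is not next to the oxygen. The product is one neutral molecule with a five-membered ring that holds one nitrogen atom and one carbon-carbon double bond. In it N3 and C1 carry no formal charge, and N3 stands directly on the new double bond C1-C6, which makes an enamine. Both reaction energies are taken between the reactant and the product, each at its lowest located minimum, the reactant side's energy being taken off the product side's; in this class one molecule becomes another; a single level serves throughout, B3LYP-D3(BJ)/def2-SVP in the gas phase, for geometries and harmonic frequencies too. The correction of this step is +1.7 kcal/mol: its reaction energy is -44.8 kcal/mol in electronic energy and -43.1 kcal/mol with zero-point energy. Every vibration keeps some energy even at absolute zero, its zero-point energy; as many molecules leave as entered, and what changes is how stiff the vibrations are. Taking every class together, over 14,077 computed steps in which one molecule becomes another, none larger than 26 non-hydrogen atoms, 0.0 kcal/mol is the median correction, and from -0.9 kcal/mol to +1.8 kcal/mol lie four in five; a step of an unknown class can go by its electronic reaction energy alone, give or take 1.8 kcal/mol. In this class by itself 124 steps are counted: a median correction of +2.1 kcal/mol, with four in five from +1.8 kcal/mol to +2.5 kcal/mol; this step lies under that range. To estimate the reaction energy with zero-point energy of a further step of this class, add 2.1 kcal/mol to its electronic reaction energy and allow 0.4 kcal/mol, as far as that range reaches from the median; such a margin covers the correction alone and says nothing of how accurate either reaction energy is. On this step the coarser rule adds nothing: -44.8 kcal/mol against -43.1 kcal/mol computed, 1.7 kcal/mol apart, inside the coarser rule's margin of 1.8 kcal/mol. With the class's median instead, -44.8 kcal/mol plus 2.1 kcal/mol makes -42.7 kcal/mol, 0.4 kcal/mol away from the computed -43.1 kcal/mol, inside the class's margin of 0.4 kcal/mol; of the two the class's rule lands nearer; since the class's margin is the longer side of the class's range, a step beyond the end nearer the median can still lie inside that margin.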